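`COc1ccc(C[S@H+:5][Si-:3](C)C)cc1>>COc1ccc(C[S:5][SiH:3](C)C)cc1`

`COc1ccccc1C[S@@H+:5][Si-:3](C)C>>COc1ccccc1C[S:5][SiH:3](C)C`

The pair shown is made of two reactions of a single class: each time, from left to right as drawn, a shift of a hydrogen from sulfur to silicon in the Lewis adduct of a silylene with a single thiol molecule, the second half of the insertion into the S-H bond, computed in the gas phase.

Both reactions start from a single molecule with the same reacting core: S5 carries H5, Si3 and a methylene carbon that links it to a benzene ring, and Si3 carries two methyl groups. On the left-hand side of each reaction, S5 bears a formal positive charge and Si3 a formal negative charge. Each right-hand side is again a single molecule, with no formal charge on either atom. The former H5 now stands on Si3: the Si3-H5 bond forms, and the S5-H5 bond breaks. S5 then has two bonds, to Si3 and to the methylene carbon, and Si3 has four single bonds. The one group changed from one member to the other is the methoxy group on the ring. In the 4-methoxyphenyl member it stands para to the ring carbon that bears the methylene carbon; in the 2-methoxyphenyl member it stands ortho to that ring carbon. Each position is the same on the left-hand and right-hand sides. The methylene carbon and the ring carbon bearing it lie between S5 and the ring carbon that carries the methoxy group, on both sides of both reactions.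

For both members the reaction energy is taken between the reactant and the product, each at its lowest located minimum, right-hand side less left-hand side; reactants and products keep the structures optimised at B3LYP-D3(BJ)/def2-SVP, at whichever level their energy is computed; the reaction energies compared are electronic ones, for the gas phase; lower means further towards the negative; at 1.0 kcal/mol or less apart, two reaction energies are too close to call.

At B3LYP/def2-SVP the 4-methoxyphenyl member shows a reaction energy of -53.8 kcal/mol, the 2-methoxyphenyl member one of -52.1 kcal/mol: the 4-methoxyphenyl member is lower in reaction energy by 1.7 kcal/mol.

The 4-methoxyphenyl member has a reaction energy of -52.5 kcal/mol at B3LYP-D3(BJ)/def2-SVP, the 2-methoxyphenyl member one of -52.3 kcal/mol; with a difference of 0.2 kcal/mol no lower member is named.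

Run the 2-methoxyphenyl member's reaction forwards and the 4-methoxyphenyl member's backwards, on paper: the energy of that exchange is the 2-methoxyphenyl member's reaction energy less the 4-methoxyphenyl member's.

On going from B3LYP/def2-SVP to B3LYP-D3(BJ)/def2-SVP the reaction energy of the 4-methoxyphenyl member shifts by +1.3 kcal/mol, the one of the 2-methoxyphenyl member by -0.2 kcal/mol; with its sign, the difference is +1.7 kcal/mol before and +0.2 kcal/mol after the change, 1.5 kcal/mol apart.

For this class the count runs over 123 pairs, which draw on 117 reactions: a pair's difference changes by a median of 1.1 kcal/mol, against 0.8 kcal/mol for a reaction energy alone, both as sizes; in eight pairs out of ten the change is 2.2 kcal/mol or less; of 53 pairs with a lower member at B3LYP/def2-SVP, that member is still the lower at B3LYP-D3(BJ)/def2-SVP in 26, the other one in 5, and the call is too close in 22; this pair was itself counted for the class.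

In the case of one more pair from this class, take the difference as it stands at B3LYP/def2-SVP and use that value at B3LYP-D3(BJ)/def2-SVP: eight pairs out of ten stay within 2.2 kcal/mol; of the 53 ranked pairs the ranking survives in 26; single reaction energies are shifted no more than differences in this class: 0.8 kcal/mol against 1.1 kcal/mol in the median; what is measured is the change of level, not the error of either level.

For this pair the rule is off by 1.5 kcal/mol, a miss within the 2.2 kcal/mol that covers eight pairs in ten; and a ranking is possible at B3LYP/def2-SVP (the 4-methoxyphenyl member lower) but not at B3LYP-D3(BJ)/def2-SVP.

How often such an estimate holds was counted on some computed cases of the class; for further cases it may hold less often.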